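What did the forecaster have? It had the structures, the bonds that change, the level, the medium and the question. It had no number from the calculation. I take the same seat. The step as drawn: `CC(n1c2ncc(C(NCc3ccc(-c4c(C)noc4C)cc3)=O)[c:5]([Cl:6])c2c(n1)C)C.[n-:2]1cccc1>>c1[n:2](-[c:5]2c(C(NCc3ccc(cc3)-c3c(onc3C)C)=O)cnc3c2c(nn3C(C)C)C)ccc1.[Cl-:6]`. The drawing shows an attack of an anionic nucleophile on a halogen-bearing aromatic carbon.

I read the drawing. In the substrate, C5 is a ring carbon that bears Cl6. In the pyrrolide, N2 carries the negative charge. In the products, C5 is bonded to N2 and chloride stands alone. So C5-N2 forms and C5-Cl6 breaks.

I turn to the forecaster's reasoning. The forecaster reasoned that the pyridine nitrogen and the amide could both take up negative charge in the attacked ring. It thought the fused pyrazole would give back some of that activation. It judged the pyrrolide a fairly weak nucleophile. The forecaster assumed that the anion would rest at the amide hydrogen. It reasoned that this contact would be partly given up for N2 to reach C5. The forecaster pictured C5 flanked by the amide and a peri methyl group. It expected the amide to twist and the pyrrole ring to slot in perpendicular to the arene plane. The forecaster concluded that these costs would lift the barrier above that of a naked anion.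

Then the transition state. The forecaster expected a moderate stretch of the carbon-chlorine bond. It reasoned that chloride expulsion would be under way only late. It expected the forming bond between C5 and N2 to be well developed but long. It reasoned that a stabilised nucleophile would need close approach before charge could flow into the ring.

Now I open the calculation. Coordinates and energies come from OrbMol v2, which is a neural network potential. Counting starts at the complex of both partners, with gas-phase electronic energy.

How large is the barrier? The calculation shows a 14.4 kcal/mol barrier. The blind guess of 15.0 kcal/mol for the barrier lay 0.6 kcal/mol too high. The step as a whole comes out with a -33.4 kcal/mol reaction energy between the two end minima, the products staying together as one complex. Only one starting conformer and arrangement of the partners was followed.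

I go to the saddle point itself. Charges and Wiberg bond orders were taken from GFN2-xTB. I read C5-N2 with a bond order of 0.36 at the saddle point and C5-Cl6 with a bond order of 0.91.

Lengths come next, and I look at the forming bond. The optimised structures have C5-N2 of length 1.42 Å at the product end and C5-N2 at 2.06 Å at the saddle point. The forecast of 1.90 Å for C5-N2 proved 0.16 Å too short.

The chlorine side remains. I set C5-Cl6 at 1.73 Å in the path's first minimum beside a C5-Cl6 separation of 1.78 Å in the transition state. The guess of 1.98 Å for C5-Cl6 lay 0.20 Å too long. The potential was trained to match ωB97M-V with def2-TZVPD. To agree with DFT on like steps, the energy of the saddle point was lowered by three tenths of a kcal/mol. The drawing leaves out a hydrogen bond from a hydrogen on nitrogen of the substrate to N2, present at the start and at the saddle point.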